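I start from the drawing, and here is the step: `C[N:5]([CH2:2][CH:7]=[CH2:3])[C:1](c1ccc(Cl)cc1)=[CH2:4]>>C/[N:5]=[C:1](/c1ccc(Cl)cc1)[CH2:4][CH2:3][CH:7]=[CH2:2]`. N5 carries a methyl group and two carbon arms. One arm is an allyl chain made of C2, C7 and C3, with C2 on the nitrogen and the double bond between C7 and C3. The other arm starts at C1, which bears a chlorophenyl ring and a double bond to the methylene end C4. So two methylene ends, C4 and C3, sit at the far ends of the two arms.

Now I commit to the bond changes. C4-C3 forms. N5-C2 breaks. C1-N5 rises to a double bond, and so does C2-C7. C4-C1 drops to a single bond, and C7-C3 does too. The step drawn here, read from left to right, is a Claisen-type [3,3]-sigmatropic rearrangement of an allyl vinyl or allyl aryl ether, sulfide or amine.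

At the saddle point the reacting atoms form a ring of six atoms, a chair. I take that saddle point and the minima on both sides as optimised at B3LYP-D3(BJ)/def2-SVP in gas phase. Each other level is a single point on those structures. That leaves me three questions. How high is the barrier at each level? What does the reaction energy come to at each? How far does each level stand from the level of the geometry?

Here the level is B3LYP-D3(BJ)/def2-SVP in the gas phase, energies are told in electronic energy and a barrier is measured from the reactant at its lowest located minimum, save where something else is named. I begin there, and the calculation has a 32.8 kcal/mol barrier above the reactant at its lowest located minimum, in electronic energy at B3LYP-D3(BJ)/def2-SVP in the gas phase. I move along my list and write down a 35.9 kcal/mol barrier above the reactant at its lowest located minimum, in electronic energy at B3LYP/def2-SVP//B3LYP-D3(BJ)/def2-SVP in the gas phase. Then I turn to the second basis set and find a 33.6 kcal/mol barrier above the reactant at its lowest located minimum, in electronic energy at B3LYP/6-31G(d)//B3LYP-D3(BJ)/def2-SVP in the gas phase. My final level brings another functional with its own basis set, and it comes to a 38.4 kcal/mol barrier above the reactant at its lowest located minimum, in electronic energy at ωB97X-D/def2-TZVP//B3LYP-D3(BJ)/def2-SVP in the gas phase.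

Now the reaction energies, in the same order. I start with a reaction energy that comes to -6.3 kcal/mol between the reactant and the product, each at its lowest located minimum, in electronic energy at B3LYP-D3(BJ)/def2-SVP in the gas phase. Next on my list stands a reaction energy that comes to -6.8 kcal/mol between the reactant and the product, each at its lowest located minimum, in electronic energy at B3LYP/def2-SVP//B3LYP-D3(BJ)/def2-SVP in the gas phase. I note down a reaction energy that comes to -8.4 kcal/mol between the reactant and the product, each at its lowest located minimum, in electronic energy at B3LYP/6-31G(d)//B3LYP-D3(BJ)/def2-SVP in the gas phase. The final entry is a reaction energy that comes to -7.1 kcal/mol between the reactant and the product, each at its lowest located minimum, in electronic energy at ωB97X-D/def2-TZVP//B3LYP-D3(BJ)/def2-SVP in the gas phase.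

That settles two questions, and I move to the shifts. The dispersion term comes first. At B3LYP-D3(BJ)/def2-SVP, in electronic energy, the D3(BJ) dispersion term lowers the barrier, counted from the reactant at its lowest located minimum, by 3.1 kcal/mol. Then I take the second basis set. With B3LYP-D3(BJ)/def2-SVP as the reference, B3LYP/6-31G(d)//B3LYP-D3(BJ)/def2-SVP moves the barrier, counted from the reactant at its lowest located minimum, by no more than 0.8 kcal/mol, in electronic energy in the gas phase: the two values count as about the same (this shift includes the effect of dropping the dispersion correction). One level remains on my list. With B3LYP-D3(BJ)/def2-SVP as the reference, ωB97X-D/def2-TZVP//B3LYP-D3(BJ)/def2-SVP gives a barrier, counted from the reactant at its lowest located minimum, that is 5.6 kcal/mol higher, in electronic energy in the gas phase.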